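How high is the barrier for `c1(c(Cl)cccc1)C(/C(C(=O)OCC)=C/Nc1ccc(cc1)[C:7]#[CH:4])=O.[N+:6](=[N-:8])=[N:9]C1CCCCC1>>[n:8]1[cH:4][c:7](-c2ccc(N/C=C(/C(=O)c3ccccc3Cl)C(OCC)=O)cc2)[n:9](C2CCCCC2)[n:6]1`, and how long are the two forming bonds at its transition state?

The forecaster reasoned that the two new bonds would form in a single step. The forecaster had the structures, the bonds that change, the method and the questions, and no number. Let us go through its thinking patiently.

The forecaster thought that the main cost would lie in bending the azide and the alkyne away from linearity. It reasoned that this cost would be only partly repaid in the early stretch of the reaction. The forecaster expected a little conjugative stabilisation from the aryl ring. It judged the para amino-vinyl group too remote to change the barrier by more than a slight amount. It also expected a small penalty from bringing the cyclohexyl ring and the aryl ring side by side. The forecaster argued that counting the barrier from the two partners bound in contact would raise the value. The forecaster concluded with one figure for the barrier.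

For the transition state the forecaster pictured two forming bonds of unequal length. It expected C4-N8 to be the shorter because the terminal carbon C4 would meet the terminal nitrogen N8 at the less encumbered end. It expected C7-N9 to be the longer because that bond would join two substituted atoms.

Now look at the drawing itself. C4 is the terminal alkyne carbon and bears a hydrogen, and C7 bears the benzene ring. N9 bears the cyclohexyl ring, N6 is the central azide nitrogen and N8 is the terminal one. C4-N8 and C7-N9 are the two new bonds. The product carries a triazole, a five-membered ring.

As drawn, the step is a cycloaddition of an azide to a terminal alkyne that gives the 1,5-triazole.

OrbMol v2 (a neural network potential) gave both geometries and energies. The potential mimics ωB97M-V with def2-TZVPD. A small network taught on similar steps at the potential's target DFT level corrected geometries and energies alike.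

Counting starts at the complex of both partners, in gas-phase electronic energy.

The climb comes out as a barrier of 23.3 kcal/mol. The blind forecast of 22.0 kcal/mol for the barrier was 1.3 kcal/mol too low. For the step as a whole the calculation reports an energy change of -68.6 kcal/mol between the path's two minima. Just one starting conformer and arrangement of the partners was followed.

Now to the geometry of the saddle point. Bond orders (Wiberg) and charges were computed with GFN2-xTB. The forming bonds there show a C4-N8 bond order of 0.30 at the saddle point and a C7-N9 bond order of 0.23. The alkyne carbons keep a C4-C7 bond order of 2.53. The azide chain shows an N9-N6 bond order of 1.49 and an N6-N8 bond order of 2.07.

The product picture has a C4-N8 separation of 1.35 Å in the path's last minimum and C7-N9 at 1.36 Å at the end of the path. The saddle point itself has a C4-N8 distance of 2.12 Å in the transition structure. The guess of 2.12 Å for C4-N8 turned out right to the printed digit. The other forming bond stands with C7-N9 at 2.16 Å in the transition state. The guess of 2.28 Å for C7-N9 ended up 0.12 Å too long.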